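At the reactant end of the path, before any bond has started to change, there are two separate molecules, and the whole step is drawn as `[CH:5]#[N+:8][O-:6].C[C:4]1=[CH:9]CCCC1=O>>C[C@:4]12C(=O)CCC[C@H:9]1[O:6][N:8]=[CH:5]2`. The step drawn here, read from left to right, is a 1,3-dipolar cycloaddition of a nitrile oxide to an alkene.

What is the nitrile oxide here? `[CH:5]#[N+:8][O-:6]` is a chain of three heavy atoms: C5, N8 and O6. C5 is joined to N8 by a triple bond and carries one hydrogen, the only substituent in this molecule. N8 bears the formal positive charge and O6 the formal negative charge, and O6 is bonded to N8 alone.

What is the alkene? `C[C:4]1=[CH:9]CCCC1=O` is a ketone with a six-membered ring, and its double bond C4-C9 lies in that ring. C4 bears a methyl group and is bonded directly to the carbonyl carbon of the ring. C9 bears one hydrogen and is bonded to a ring methylene group. Three methylene groups lead from C9 round to the carbonyl carbon.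

Which atoms meet? The two ends of the chain are C5 and O6, and the two alkene carbons are C4 and C9. The drawn product joins the carbon end of the chain to the methyl-bearing carbon, and the oxygen end to the carbon with the hydrogen. C5-C4 forms, and O6-C9 forms. These are the two new bonds, and no bond breaks as drawn.

What becomes of the bonds already present? C5-N8 drops to a double bond. C4-C9 drops to a single bond. N8-O6 stands as a single bond in both drawings, and the formal charges on N8 and O6 are gone from the product.

What does the product look like? It is `C[C@@:4]12[CH:5]=[N:8][O:6][C@@H:9]1CCCC2=O`, with two rings. C4 has four carbon neighbours: the methyl group, the carbonyl carbon, C5 and C9. C9 has a hydrogen, O6, a ring methylene group and C4 as neighbours. C5 keeps its hydrogen. The new ring runs through C4, C5, N8, O6 and C9, and it shares C4 and C9 with the six-membered ring, which still holds its carbonyl group.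

What shape do the reacting atoms take between the two ends? At the saddle point C4, C5, N8, O6 and C9 form a ring of five atoms.

At B3LYP-D3(BJ)/def2-SVP in the gas phase: electronic energies, counted from the complex of the two partners; a bond's progress is the share made of its change in Wiberg bond order between the path's two ends. The step has a barrier of 16.7 kcal/mol and a reaction energy of -29.4 kcal/mol. At the saddle point C5-C4 measures 2.19 Å (bond order 0.29) and O6-C9 measures 2.29 Å (bond order 0.24). 28%: so far, on the mean, the two forming bonds have come at the saddle point; over 1,461 steps of the class, computed alike, the median is 26%, and the middle eight tenths run from 21% to 31%: this step lies inside that span. Cut in two at their median reaction energy, -34.6 kcal/mol, these steps part so: the more downhill half has its saddle points at a median of 24%, the other half at 29%: in this class the bonds have come less far at the saddle points of the more downhill steps; this step is of the less downhill half. Three classes computed alike, in the order of their median reaction energies, each with that median and with the median of how far the bonds have come at its saddle points: this step's class, 1,461 steps: -34.6 kcal/mol, 26%; a [2+2] cycloaddition of two ketenes to a cyclobutane-1,3-dione, 68 steps: -27.8 kcal/mol, 39%; a loss of carbon monoxide from a furan-2,3-dione to an alpha-oxoketene, 158 steps: +18.8 kcal/mol, 69%. On a next step of this step's class allow for 5 points to either side of the class's median: eight of ten or more of its steps lie within that; less far the more downhill that next step is. For steps of this kind the more reliable ωB97M-V/def2-TZVP puts the reaction energy about 10 kcal/mol lower than B3LYP-D3(BJ)/def2-SVP does, which would make it about -39 kcal/mol for this step. At ωB97M-V/def2-TZVP the median reaction energy for this step's class would be about -45 kcal/mol in place of -34.6 kcal/mol.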